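A: Take this step: `c1(C2Nc3ccc(NS(=O)(C)=O)cc3S(=O)(N=2)=O)c(O)[c:1](cn(CCC(C)C)c1=O)[CH:3]=[CH2:6].C[C:2](C)C>>N1C(c2c([c:1](cn(CCC(C)C)c2=O)[CH:3][CH2:6][C:2](C)(C)C)O)=NS(=O)(=O)c2c1ccc(c2)NS(=O)(C)=O`. The forecaster reasoned that addition at the vinyl terminus C6 would leave a radical on C3 delocalised into the ring.

B: The step is an attack of a carbon radical on the methylene carbon of a vinyl arene. What did it make of the two partners?

A: It reasoned that the tert-butyl radical would be strongly nucleophilic. The forecaster judged the ring electron-poor because of its carbonyl and the sulfonyl-containing heterocycle. It expected charge to flow from the radical into the substrate, and it thought this would add polar stabilisation at the transition state.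

B: And the radical that forms on C3?

A: The forecaster expected the ring to stabilise it much like an aryl group in a styrene. It argued that both effects should favour an early transition state. It also expected a clearly exothermic reaction, and it inferred from this a long forming bond.

B: What about the three methyl groups on C2?

A: The forecaster expected them to cost only moderate repulsion at the methylene terminus. It thought this repulsion would keep the barrier from vanishing.

B: Does contact between the partners enter the estimate?

A: The forecaster pictured the large polarisable substrate binding the radical by dispersion. It reasoned that part of this contact would be given up at the saddle point, and it concluded that this would add to the barrier.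

B: On what footing do the calculated energies stand?

A: Energies are gas-phase electronic energy, measured from the partners' complex. The source of both energies and geometries is OrbMol v2, a neural network potential.

B: How large is the barrier?

A: The calculation shows a barrier that comes to 9.4 kcal/mol. The blind forecast of 6.0 kcal/mol for the barrier was 3.4 kcal/mol too low. The barrier counts from one conformer and arrangement of the partners, and a lower one is not ruled out.

B: And the energy of the whole step?

A: The step carries a reaction energy that comes to -24.4 kcal/mol between the minima at either end.

B: As drawn, C6-C2 forms and C6-C3 drops to a single bond, and C3 is bonded to the ring atom C1. What do the computed geometries show for the vinyl group?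

A: For the vinyl bond they give C6-C3 at 1.33 Å at the path's start, C6-C3 at 1.35 Å at the transition state and C6-C3 at 1.49 Å at the product end of the path. The link to the ring shows C3-C1 at 1.47 Å at the path's start, C3-C1 at 1.46 Å at the saddle point and C3-C1 at 1.40 Å at the product end.

B: And the new bond?

A: The product has a C6-C2 separation of 1.55 Å at the path's end. The optimised saddle point shows a C6-C2 distance of 2.31 Å at the saddle point. The forecast of 2.32 Å for C6-C2 turned out 0.01 Å too long. The potential stands in for ωB97M-V in def2-TZVPD.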